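What happens, bond by bond, when this boron compound meets this ketone? Let us go through it slowly, and start with the drawing: `C1CO[B:6]([CH2:1][CH:9]=[CH2:4])O1.FC(F)(F)[C:8](C(F)(F)F)=[O:7]>>FC(F)(F)[C:8](C(F)(F)F)([CH2:4][CH:9]=[CH2:1])[O:7][B:6]1OCCO1`. B6 sits in a ring with two oxygens and also carries C1, a methylene end of the allyl chain. Next to C1 stands C9, which is double-bonded to C4, the other methylene end. On the other partner, C8 carries two trifluoromethyl groups and is double-bonded to O7. As drawn, from left to right, this step is an allylboration of a ketone with two like groups, in which the allyl group passes to the carbonyl carbon over a ring of six as boron passes to oxygen, giving a boron alkoxide. So C4-C8 forms, B6-O7 forms and C1-B6 breaks. C4-C9 drops to a single bond, C9-C1 rises to a double bond and O7-C8 drops to a single bond.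

What would you guess from this alone? Here is how a forecaster reasoned from the same structures. The forecaster reasoned that the two trifluoromethyl groups would make C8 strongly electron-poor. It thought that C8 would accept C4 readily while boron would be only a modest Lewis acid. Then C4-C8 should be the first bond to develop substantially, with C1-B6 breaking later. The forecaster reasoned that C4-C8 would be advanced while boron would still sit on C1, and that the transition state would therefore be central. A single smooth stage should lead from the complex to the boron alkoxide. It guessed a figure for the barrier above the complex, with the chair ring and this ketone in mind.

Now let us see what the calculation finds. Unless something else is named, an energy here is an electronic energy at B3LYP-D3(BJ)/def2-SVP in the gas phase, and a barrier is counted from the complex of the two partners. By bond order is meant the Wiberg bond order in the IAO basis, by charge the IAO charge. Take C4-C8, B6-O7 and C1-B6: at 26% of the stretch of the path in which the bonds change the electronic energy at B3LYP-D3(BJ)/def2-SVP in the gas phase is 9.2 kcal/mol above the complex of the two partners, with C4-C8 at 2.42 Å (bond order 0.17), B6-O7 at 2.05 Å (0.23), C1-B6 at 1.61 Å (0.86).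

Where does the transition state lie? The transition state comes at 38% of the stretch of the path in which the bonds change. Now its character along the bond changes: the blind forecast that the transition state would be central does not hold: judged by how far the bond changes have come at the transition state, 28% on average (under 40% early, over 60% late), the transition state is early; the per cent of the stretch says where it lies on the way, which is another measure. The blind forecast that the path would run in one stage holds: the path has a single stage.

How high is that saddle point? The calculation gives a 14.4 kcal/mol barrier in electronic energy above the complex of the two partners at ωB97M-V/def2-TZVP//B3LYP-D3(BJ)/def2-SVP in the gas phase. Beside it stands a 10.8 kcal/mol barrier in electronic energy above the complex of the two partners at B3LYP-D3(BJ)/def2-SVP in the gas phase. The blind forecast of 14.0 kcal/mol for the barrier in electronic energy above the complex of the two partners at B3LYP-D3(BJ)/def2-SVP in the gas phase was 3.2 kcal/mol too high.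

Do the three bonds change together or one after the other? C4-C8 reaches half of its change at 49% of the stretch of the path in which the bonds change; B6-O7 reaches half of its change at 47% of that stretch; C1-B6 reaches half of its change at 59% of that stretch. On the sequence, the blind forecast that C4-C8 would change before C1-B6 along the path has the numbers leaning in its favour: they put C4-C8 ahead of C1-B6, though not by enough on every measure for a firm call.

Look once more at C1-B6, next to C4-C8 and B6-O7: at 99% of the stretch of the path in which the bonds change the electronic energy at B3LYP-D3(BJ)/def2-SVP in the gas phase is 27.2 kcal/mol below the complex of the two partners, with C4-C8 at 1.56 Å (bond order 0.94), B6-O7 at 1.38 Å (1.04), C1-B6 at 2.43 Å (0.11). The point at 99% of that stretch is not the path's end: its energy stands 12.9 kcal/mol above the minimum at the product end of the path. The step as a whole has a reaction energy in electronic energy between the minima at the two ends of the path at B3LYP-D3(BJ)/def2-SVP in the gas phase that comes to -40.1 kcal/mol.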